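Notes to self on a ring opening, forecast against calculation. What the forecaster could see: the drawn structures, the list of bonds that change, the level and the medium. What it could not see: any energy, any length, any bond order.

The reactant is `C=Cc1c(N)c1=O`, with labels `C=C[c:4]1[c:9](N)[c:5]1=O`. Its ring has three carbon atoms: C4 carries the vinyl group, C9 carries the amino group, and C5 is the carbonyl carbon. The product is `C=C[C:4]([C-:9]=[NH2+])=[C:5]=O`. As drawn, C5-C9 breaks and the ring is gone. C5 ends up in a ketene unit attached through C4, while C9 is drawn with a negative formal charge next to a positively charged nitrogen. Nothing else is made or broken, and only one molecule is involved.

Now the reasoning from the structures alone. The forecaster reasoned that cyclic delocalization makes the small ring sturdier than its size would suggest. It reasoned that the ring bond would have to be stretched a long way before the electrons could settle into the ketene and the iminium unit. The forecaster thought that an open form with separated charges, with no surroundings to steady them, should lie above the closed ring in energy. In the forecaster's view the amino lone pair and the vinyl group would soften this cost but would leave it in place. From that energy balance the forecaster concluded that the saddle point should look like the product, with ketene and iminium character already developed. On the same grounds it expected a costly climb.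

On to the computed geometry. The bond of interest is C5-C9. The optimised structures show C5-C9 at 1.45 Å at the reactant end of the path and C5-C9 at 1.71 Å at the transition state. The forecast of 2.05 Å for C5-C9 was 0.34 Å too long.

Next question: how far has the bonding changed at that point? A convention to keep in mind: charges are IAO charges and bond orders are Wiberg bond orders in the IAO basis, at B3LYP-D3(BJ)/def2-SVP. The saddle point has a bond order of 0.66 for C5-C9 at the transition state and a bond order of 1.35 for C5-C4. In terms of progress, C5-C9 stands at 49% of its change in bond order. Also worth noting, the path runs in one stage. Position along the path: the blind forecast that the transition state would be late does not hold: the saddle point is central.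

Finally the energies. Convention for these notes: what follows is electronic energy at ωB97M-V/def2-TZVP on geometries from B3LYP-D3(BJ)/def2-SVP in the gas phase wherever nothing else is named, with each barrier counted from the minimum at the reactant end of the path. Between the two ends the calculation finds a reaction energy in electronic energy between the minima at the two ends of the path at ωB97M-V/def2-TZVP//B3LYP-D3(BJ)/def2-SVP in the gas phase that comes to 13.9 kcal/mol. Opening the ring takes a 28.7 kcal/mol barrier in electronic energy above the minimum at the reactant end of the path at ωB97M-V/def2-TZVP//B3LYP-D3(BJ)/def2-SVP in the gas phase. For the height of the climb, the blind forecast of 33.0 kcal/mol for the barrier in electronic energy above the minimum at the reactant end of the path at ωB97M-V/def2-TZVP//B3LYP-D3(BJ)/def2-SVP in the gas phase was 4.3 kcal/mol too high.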